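A: The forecaster saw the structures and the bonds that change, and it saw no number from the calculation. The step as drawn is `FC(F)(c1cc(Cn2c(=O)c3c([c:9](c(cc3)-n3cc(nc3)C)[O-:1])cc2)ccc1)F.[Br:6][CH2:3]C=C>>[CH2:3](C=C)[O:1][c:9]1c2c(ccc1-n1cnc(C)c1)c(=O)n(Cc1cc(C(F)(F)F)ccc1)cc2.[Br-:6]`

B: What kind of step is that?

A: The drawing shows an SN2 attack on an alkyl halide by an aryloxide.

B: What can be read off the drawing?

A: O1-C3 forms and C3-Br6 breaks. O1 carries the formal negative charge of the substrate and is bonded to C9 of a fused ring system with a ring carbonyl. A methylimidazole ring stands on the ring carbon next to C9. C3 is the methylene carbon of the allyl bromide, bonded to the vinyl group.

B: How did the forecaster reason toward a barrier?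

A: It reasoned that the oxide would be a fairly poor nucleophile. The forecaster argued that the charge on O1 would spread into the ring and, mistakenly, on into the pyridone carbonyl, which stands meta to O1 and so cannot take up that charge by resonance. It expected the imidazolyl ring to draw electron density away as well.

B: And on the other side?

A: The vinyl group should stabilise the transition state by overlap with the bonds changing at C3. Bromide should be a good leaving group. A primary carbon should favour attack. The forecaster judged these points against each other and guessed one figure for the barrier.

B: And the bond lengths?

A: The forecaster expected an exothermic step because bromide would be a stable anion and a strong carbon-oxygen bond would form. It inferred that the transition state should be somewhat early to roughly central. It guessed one length for each of the two changing bonds there.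

B: Now the calculation.

A: Coordinates and energies stem from a neural network potential named OrbMol v2. Throughout, gas-phase electronic energy is meant, measured from the complex of the two partners, except where stated.

B: How high is the step?

A: The calculation returns a 14.8 kcal/mol barrier. The blind forecast of 12.0 kcal/mol for the barrier came out 2.8 kcal/mol too low. The barrier is that of one initial conformer.

B: What do the bonds look like at the transition state?

A: GFN2-xTB provided the Wiberg bond orders and the charges. The computed structure shows O1-C3 with a bond order of 0.31 at the transition state and C3-Br6 with a bond order of 0.43. Alongside them comes C9-O1 with a bond order of 1.32.

B: Where does the charge go?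

A: The substrate has given up charge at the transition state, and the allyl bromide has taken up charge at the transition state.

B: Now the breaking bond.

A: The reactant has C3-Br6 of length 1.97 Å in the path's first minimum, and the transition state has C3-Br6 measuring 2.53 Å at the saddle. The guess of 2.31 Å for C3-Br6 turned out 0.22 Å too short.

B: And the forming bond?

A: The product carries O1-C3 measuring 1.46 Å at the path's end, and the transition state shows O1-C3 at 2.02 Å in the transition state. The guess of 2.03 Å for O1-C3 ended up 0.01 Å too long. The potential imitates ωB97M-V/def2-TZVPD.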